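`N#C[C:7]([CH:2]=[CH2:3])=[CH2:5].CO/[CH:1]=[CH:9]/C#N`

Start with the ring of six reacting atoms: C1, C3, C2, C7, C5 and C9. The diene `N#C[C:7]([CH:2]=[CH2:3])=[CH2:5]` brings C3, C2, C7 and C5, with a cyano group on C7. The alkene `CO/[CH:1]=[CH:9]/C#N` brings C1, which bears the methoxy group, and C9, which bears the other cyano group. In the product `CO[C@@H:1]1[CH2:3][CH:2]=[C:7](C#N)[CH2:5][C@H:9]1C#N` these six atoms make up the carbocycle.

What has to happen to the bonds? C3-C1 forms and C5-C9 forms. C3-C2 drops to a single bond, C7-C5 drops to a single bond, C1-C9 drops to a single bond, and C2-C7 rises to a double bond. The saddle point located for this change has the exo shape.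

How high is that saddle point? The question cannot be answered until one knows what sort of energy is meant, from where it is counted, and by which method. The convention comes ahead of any value: what follows is electronic energy at ωB97M-V/def2-TZVP on geometries from B3LYP-D3(BJ)/def2-SVP in the gas phase wherever nothing else is named, with each barrier counted from the separated molecules.

Under that convention the search for the climb ends at a barrier of 24.2 kcal/mol in electronic energy above the separated molecules at ωB97M-V/def2-TZVP//B3LYP-D3(BJ)/def2-SVP in the gas phase.

Is that the only value this saddle point can carry? The structures stay as they are while the method for the energy is exchanged, and a sceptic wants each answer beside the others: on the geometries optimised at B3LYP-D3(BJ)/def2-SVP, the saddle point's and those of the minima on both sides, the barrier in electronic energy above the separated molecules in the gas phase comes to 17.8 kcal/mol at B3LYP-D3(BJ)/def2-SVP, 15.6 kcal/mol at PBE0-D3(BJ)/def2-SVP, 23.4 kcal/mol at ωB97X-D/6-311+G(d,p), 25.0 kcal/mol at ωB97X-D/def2-TZVP and 24.2 kcal/mol at ωB97M-V/def2-TZVP.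

How does each alternative stand against the method that supplied the geometries? For one functional in the same basis, in electronic energy in the gas phase, the change from B3LYP-D3(BJ)/def2-SVP to PBE0-D3(BJ)/def2-SVP//B3LYP-D3(BJ)/def2-SVP lowers the barrier, counted from the separated molecules, by 2.2 kcal/mol. What of the range-separated functional? With one of its two basis sets, in electronic energy in the gas phase, the change from B3LYP-D3(BJ)/def2-SVP to ωB97X-D/6-311+G(d,p)//B3LYP-D3(BJ)/def2-SVP raises the barrier, counted from the separated molecules, by 5.6 kcal/mol. With the other basis set, in electronic energy in the gas phase, the change from B3LYP-D3(BJ)/def2-SVP to ωB97X-D/def2-TZVP//B3LYP-D3(BJ)/def2-SVP raises the barrier, counted from the separated molecules, by 7.2 kcal/mol.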